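Which bonds have to be made and broken in `C/[N:8]=[N+:5](\C)[N-:4]C(=O)C(F)(F)F.C=CC[CH:2]=[CH2:3]>>C=CC[C@H:2]1[N:8](C)[N:5](C)[N:4](C(=O)C(F)(F)F)[CH2:3]1`? As drawn, from left to right, this step is a 1,3-dipolar cycloaddition of an azimine to an alkene.

You make two bonds, N8-C2 and N4-C3, and you break no bond outright. N8-N5 drops to a single bond, and C2-C3 drops to a single bond.

What is the azimine? It is a chain of three nitrogen atoms: N8, N5 and N4. N8 carries a methyl group and is double-bonded to N5. N5 carries another methyl group and the formal positive charge. N4 carries the formal negative charge and a trifluoroacetyl group, attached through its carbonyl carbon.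

And the alkene? It is a chain of five carbon atoms with a double bond at each end and a methylene group between them. The double bond that reacts is C2-C3. C3 is a methylene end with two hydrogens, and C2 carries one hydrogen and an allyl group. The double bond of that allyl group stands unchanged on both sides of the arrow.

Which end meets which? N8, with its methyl group, bonds to C2, the carbon bearing the allyl group. N4, with its trifluoroacetyl group, bonds to the methylene end, C3.

What you get is a new five-membered ring of C2, N8, N5, N4 and C3, with three nitrogen atoms in a row and no formal charges. N8 and N5 each bear a methyl group, N4 bears the trifluoroacetyl group, C2 bears the allyl group and one hydrogen, and C3 is a ring methylene.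

Barriers from the separated molecules, in electronic energy, in the gas phase, on geometries optimised at B3LYP-D3(BJ)/def2-SVP. -10.3 kcal/mol: by so much this step's barrier moves from B3LYP/def2-SVP, 12.9 kcal/mol, to B3LYP-D3(BJ)/def2-SVP, 2.6 kcal/mol. Over 162 steps of the class, computed alike, that change has a median of -10.3 kcal/mol; its middle eight tenths run from -11.6 kcal/mol to -8.5 kcal/mol: this step lies inside that span. The barrier at B3LYP/def2-SVP with the class's median added came within 1.8 kcal/mol of the barrier at B3LYP-D3(BJ)/def2-SVP in eight of ten or more of these steps: allow for as much on a next step of the class. On this step itself 12.9 kcal/mol with the median added gives 2.6 kcal/mol, 0.0 kcal/mol from the 2.6 kcal/mol at B3LYP-D3(BJ)/def2-SVP: within that allowance; without the median added the miss is 10.3 kcal/mol; this step is itself among the 162 steps counted. This step's barrier is better taken from ωB97M-V/def2-TZVP, which on the same geometries gives 11.2 kcal/mol.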